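Groups at the reacting atoms in `C[C:3](C[CH:9]=[O:8])([OH:1])[CH2:2]N>>C[C:3](C[CH:9]([OH:8])[CH2:2]N)=[O:1]`: C3 carries a methyl group and the hydroxyl oxygen O1 with its hydrogen H1, C2 is a methylene bearing a primary amino group, and C9 is an aldehyde carbon with O8 as its carbonyl oxygen, tied to C3 through one unlabelled methylene. The bonds that change in this step: a carbon-carbon bond forms, a hydrogen-oxygen bond forms, a carbon-carbon bond breaks, a hydrogen-oxygen bond breaks, a carbon-oxygen single bond becomes a double bond and a carbon-oxygen double bond becomes a single bond; the members of its class, steps that start from one molecule, drawn from two public data sets and recomputed here, share this pattern. For the class it counts which bonds change and which of them share an atom, nothing else in the molecule; no member has more than 10 non-hydrogen atoms. The reactant is an open-chain molecule with no ring, a tertiary alcohol and an aldehyde in one carbon skeleton, with a primary amine at the end of one arm. On the carbon side, C2-C3 breaks and C9-C2 forms, and the aminomethyl group passes from C3 to C9. On the oxygen side, O1-H1 breaks and O8-H1 forms, and H1 passes from one oxygen to the other. C3-O1 rises to a double bond and C9-O8 drops to a single bond. At the saddle point the reacting atoms C2, C3, O1, H1, O8 and C9 form a ring of six atoms. New in the product: C3 is a ketone carbon with O1 as its carbonyl oxygen, and C9 is a secondary alcohol carbon bearing the hydroxyl group O8-H1 and the aminomethyl group. Geometries from B3LYP-D3(BJ)/def2-SVP; on them electronic energies in the gas phase, barriers from the minimum at the reactant end of the path. This step's barrier reads 61.2 kcal/mol at B3LYP-D3(BJ)/def2-SVP and 68.5 kcal/mol at ωB97M-V/def2-TZVP, a move by +7.3 kcal/mol. Among the 178 steps of its class computed alike the median move is +4.3 kcal/mol; between +1.9 kcal/mol and +7.0 kcal/mol lie eight of ten: this step lies over the upper end of that span. For a next step computed alike expect the barrier at ωB97M-V/def2-TZVP within 2.7 kcal/mol of its barrier at B3LYP-D3(BJ)/def2-SVP plus the class's median: eight of ten or more of the counted steps lay inside. This step's own two misses: 7.3 kcal/mol with nothing added, 3.0 kcal/mol with the median added (65.5 kcal/mol against 68.5 kcal/mol); the second is outside the allowance. This step belongs to the 178 steps counted.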